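The bonds to make and break in `O=[C:4]([CH:8]=[N+:6]=[N-:2])[CH2:3]CC(F)F>>[N:2]#[N:6].O=[C:4]=[CH:8][CH2:3]CC(F)F` are three: C3-C8 has to form, while C3-C4 and C8-N6 have to break. The step drawn here, read from left to right, is a Wolff rearrangement.

On the left stands a single molecule, a diazo ketone with five carbons in it. Its carbonyl carbon is C4, which carries the oxygen and has two carbon neighbours, C3 and C8. C8 is the diazo carbon: it holds one hydrogen and is tied to the nitrogen pair, with N6 in the middle bearing the formal plus charge and N2 at the end bearing the formal minus charge. C3 is a methylene group, and it carries the rest of the chain: a second methylene group, then a terminal difluoromethyl group. Those two fluorines sit two carbons along from C3, and they stand on none of C3, C4 and C8.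

On the right stand two molecules. One is dinitrogen, made of N2 and N6, drawn with a triple bond where the left side has a double bond between them. The other is a ketene, and the formal charges are gone from both products.

Now walk through the atoms one at a time. C3 leaves C4 and ends up on C8, taking the whole fluorinated chain along with it. C8 parts from N6 in the same step, and the nitrogen pair goes off as its own molecule. On the left, C8 holds a hydrogen, C4 and N6; on the right, it holds that hydrogen, C4 and C3. On the left, C4 holds the oxygen, C3 and C8; on the right, it holds the oxygen and C8 alone, and C4-C8 rises to a double bond. The hydrogen on C8 and the two on C3 stay where they are. The count for the step is one bond formed and two broken, with C4-C8 and N6-N2 changing in order between atoms that stay joined.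

Counted from the minimum at the reactant end of the path, the energies are electronic, at B3LYP-D3(BJ)/def2-SVP in the gas phase; how far a bond has come is measured by the share made of its change in Wiberg bond order from end to end of the path. The barrier comes to 45.1 kcal/mol, the reaction energy to -21.8 kcal/mol. The saddle point in numbers: C3-C8 2.21 Å (bond order 0.18), C3-C4 1.59 Å (bond order 0.80) and C8-N6 2.21 Å (bond order 0.20). The 90 steps of its class, computed alike, have a median of 40% for how far the three forming and breaking bonds have come at the saddle point, and eight of ten lie between 39% and 41%; here it is 40% on the mean: this step lies at that median. Halved at the median of their reaction energies, -23.2 kcal/mol, these steps show a median of 40% at the saddle points of the more downhill half and of 40% in the other half: within a point of each other: in this class the two halves do not part; this step is of the less downhill half. Three classes computed alike, in the order of their median reaction energies, each with that median and with the median of how far the bonds have come at its saddle points: a 1,3-dipolar cycloaddition of a nitrile oxide to an alkene, 1,461 steps: -34.6 kcal/mol, 26%; this step's class, 90 steps: -23.2 kcal/mol, 40%; a [2+2] cycloreversion of a cyclobutanone to a ketene and an alkene, 32 steps: +22.7 kcal/mol, 52%. A next step of this step's class has one point to allow for around the class's median: eight of ten or more of its steps keep within that. With the geometries unchanged, a better level, ωB97M-V/def2-TZVP, gives this step a barrier of 34.9 kcal/mol and a reaction energy of -32.0 kcal/mol. At ωB97M-V/def2-TZVP the median reaction energy for this step's class would be about -33 kcal/mol in place of -23.2 kcal/mol. At ωB97M-V/def2-TZVP the median reaction energy for the 1,3-dipolar cycloaddition of a nitrile oxide to an alkene would be about -45 kcal/mol in place of -34.6 kcal/mol.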